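What did the forecaster have to go on? Only the drawn structures, the list of changing bonds and the method to be used; no length, no energy and no bond order of the calculation.

The drawing itself is plain enough. The reactant `C[C:7]12C[CH:6]([CH:2]=[CH:5]1)[CH2:9][O:4]2` is a bridged bicycle. Its bridgeheads are C7, which bears the methyl group, and C6. An oxygen and a methylene carbon, O4 and C9, make up one of the bridges. In this step C7-O4 breaks and C6-C9 breaks. That releases `C=O` and leaves the five-membered ring `C[C:7]1=[CH:5][CH:2]=[CH:6]C1`. C7-C5 rises to a double bond, C6-C2 rises to a double bond, C9-O4 rises to a double bond, and C5-C2 drops to a single bond.

What has to be known next is how the two breaking bonds compare at the saddle point. The forecaster reasoned that the two are not equivalent, since the fragment leaving is a carbonyl compound. It reasoned that the carbon-oxygen bond is the weaker and more polarizable one. The forecaster thought that C7 could carry positive character, being tertiary and becoming allylic, and that oxygen could carry the negative end. C7-O4 was therefore expected to be the more stretched bond, and C6-C9 was expected to be somewhat shorter. Both were expected to be beyond normal lengths but short of full separation.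

How high would the climb be? The forecaster argued that the stability of the carbonyl product should ease the fragmentation, but that parting two sigma bonds in one step should still be costly. Where would the saddle point lie? The forecaster judged the reaction only mildly endothermic, so it expected a transition state about midway.

Now the geometry. The starting values come from the calculation, which gives C6-C9 at 1.56 Å at the reactant end of the path and C7-O4 at 1.47 Å. At the saddle point it gives C6-C9 at 1.94 Å and C7-O4 at 2.14 Å at the transition state. Lengths of unlike bonds are hard to set side by side, and bond orders help here; by bond order is meant the Wiberg bond order in the IAO basis, by charge the IAO charge, at B3LYP-D3(BJ)/def2-SVP. On that scale, the bond order of C7-O4 at the transition state, 0.28, is smaller than that of C6-C9, 0.53. As fractions of the way, C6-C9 has covered 47% of the way to its product bond order at the transition state, while C7-O4 has covered 68% of the way to its product bond order. The calculation also finds that the two breaking bonds have made 58% of their change in bond order on average, and that the path has a single stage.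

Is there charge separation across the carbon-oxygen bond? For the oxygen the calculation gives -0.42 e on O4 at the reactant end of the path and -0.49 e on O4 at the transition state. For the methyl-bearing carbon it gives 0.23 e on C7 at the reactant end of the path and 0.16 e on C7 at the transition state.

Then the energies, which need a convention: barriers are counted from the minimum at the reactant end of the path; unless something else is named they are given in electronic energy, in the gas phase, at ωB97M-V/def2-TZVP//B3LYP-D3(BJ)/def2-SVP. The calculation gives a 32.0 kcal/mol barrier in electronic energy above the minimum at the reactant end of the path at ωB97M-V/def2-TZVP//B3LYP-D3(BJ)/def2-SVP in the gas phase. For the whole step it gives a reaction energy of 13.7 kcal/mol in electronic energy between the minima at the two ends of the path at ωB97M-V/def2-TZVP//B3LYP-D3(BJ)/def2-SVP in the gas phase.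

That leaves the verdicts, item by item. On the carbon-carbon distance: the blind forecast of 2.15 Å for C6-C9 at the transition state came out 0.21 Å too long. On the carbon-oxygen distance: the forecast of 2.28 Å for C7-O4 came out 0.14 Å too long, which counts as a hit. On the height of the climb: the blind forecast of 35.0 kcal/mol for the barrier in electronic energy above the minimum at the reactant end of the path at ωB97M-V/def2-TZVP//B3LYP-D3(BJ)/def2-SVP in the gas phase came out 3.0 kcal/mol too high. On the place of the saddle point along the path: the blind forecast that the transition state would be central holds: the transition state is central.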